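Which bonds have to change in this step: `CC(=O)N(C)[C:4]1=[CH:3][CH:2]=[C:1](C)[CH2:5][S:10](=O)(=O)[CH2:8]1>>CC(=O)N(C)[C:4](/[CH:3]=[CH:2]\[C:1](C)=[CH2:5])=[CH2:8].O=[S:10]=O`?

Two bonds have to break, C5-S10 and C8-S10. Three bonds have to be made up to double bonds: C5-C1 rises to a double bond, C2-C3 rises to a double bond, and C4-C8 rises to a double bond. Meanwhile C1-C2 drops to a single bond, and C3-C4 drops to a single bond.

The step drawn here, read from left to right, is a cheletropic loss of sulfur dioxide from a 2,7-dihydrothiepine 1,1-dioxide to a hexa-1,3,5-triene whose middle double bond is cis along the chain.

Take the left side. It is one molecule, a seven-membered ring of six carbons and one sulfur, with two carbon-carbon double bonds. S10 carries two oxygens, and its two ring neighbours are C5 and C8, each a methylene carbon with two hydrogens. C5 is bonded to C1, which carries a methyl group. C8 is bonded to C4, which carries the nitrogen of an amide, and that nitrogen bears a methyl group and an acetyl group.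

The right side holds two separate molecules. The small one is sulfur dioxide, made of S10 and its two oxygens, with S10 now bonded to oxygen alone. The large one is an open chain of six carbons with C5 and C8 as its two methylene ends. In that chain the methyl group stands on C1, next to the end C5, and the amide nitrogen stands on C4, next to the end C8.

One set of geometries, optimised at B3LYP-D3(BJ)/def2-SVP, serves both levels; reaction energies are differences between the separate, relaxed molecules of the two sides; the energies are electronic, in the gas phase. This step's reaction energy is 21.1 kcal/mol at B3LYP-D3(BJ)/def2-SVP and 26.8 kcal/mol at ωB97M-V/def2-TZVP; that is a shift of +5.7 kcal/mol. In this class, with 137 steps counted, the shift has a median of +7.2 kcal/mol, eight of ten from +5.3 kcal/mol to +8.6 kcal/mol; this step is among those counted and lies inside that span. For a further step in this class, add 7.2 kcal/mol to its reaction energy at B3LYP-D3(BJ)/def2-SVP to estimate the one at ωB97M-V/def2-TZVP, allowing 1.9 kcal/mol (how far the span above reaches from its median); the margin is on the shift between the two levels alone, not on how accurate either level is. This step by the rule: 21.1 kcal/mol plus 7.2 kcal/mol comes to 28.3 kcal/mol; the calculation at ωB97M-V/def2-TZVP has 26.8 kcal/mol, a gap of 1.5 kcal/mol, inside the margin.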